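Which bonds have to be made and broken in `C[C@@:8]1([CH:6]=O)[CH:4]=[CH:2][CH:7]=[C:3]1C1CCCC1>>C[C:8]1=[C:3](C2CCCC2)[CH:7]=[CH:2][C@H:4]1[CH:6]=O`, and what sits at each reacting atom?

C6-C4 has to be made and C6-C8 has to be broken. The step drawn here, read from left to right, is a [1,5]-sigmatropic shift of an acyl group around a cyclopentadiene ring.

Let us take the reactant slowly. Its ring has five carbons: going round it we meet C8, C4, C2, C7 and C3, and C3 is joined back to C8. C8 is the saturated ring carbon, and it has four carbon neighbours: a methyl group, the formyl carbon C6, and the ring atoms C4 and C3. As drawn, it is a stereocentre. C4 and C2 share a double bond, C7 and C3 share another, and a single bond links C2 to C7, so the diene runs from C4 to C3. C4, C2 and C7 each bear one hydrogen. C3 bears a cyclopentyl group, and that group stays on C3 through the step. C6 is the carbon of the formyl group, with its oxygen and its hydrogen. The formyl group travels from C8 to C4, the neighbour of C8 that carries no cyclopentyl group.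

The ring's other bonds change as well. C8-C3 rises to a double bond and C2-C7 rises to a double bond, while C4-C2 drops to a single bond and C7-C3 drops to a single bond. In the product, C8 bears the methyl group alone, and C4 is the new stereocentre, with the formyl group and its hydrogen.

On geometries from B3LYP-D3(BJ)/def2-SVP throughout: electronic energies in the gas phase, with barriers from the reactant at its lowest located minimum. Between M06-2X/def2-TZVP and ωB97M-V/def2-TZVP this step's barrier moves by +1.4 kcal/mol: from 14.4 kcal/mol to 15.8 kcal/mol. The class's own record, 60 steps computed alike: a median move of +1.5 kcal/mol, eight of ten from +1.1 kcal/mol to +1.9 kcal/mol: this step lies inside that span. For a next step of this class computed alike: add the class's median to the barrier at M06-2X/def2-TZVP and allow for 0.4 kcal/mol: so near the sum came to the barrier at ωB97M-V/def2-TZVP in eight of ten or more of these steps. For this step too the sum came within the allowance: 15.9 kcal/mol, 0.1 kcal/mol from its barrier at ωB97M-V/def2-TZVP.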